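I need two new bonds in `[CH:6]#[N+:1][CH2-:2].C[C:4](C1CCCC1)=[CH2:8]>>C[C@:4]1(C2CCCC2)[CH2:2][N:1]=[CH:6][CH2:8]1`: C6-C8 and C2-C4. Nothing has to break outright. C8-C4 drops to a single bond.

I read the left molecule now. C6 carries one hydrogen and a triple bond to N1. N1 carries the formal plus charge. C2 is a methylene end with the formal minus charge. Now the right molecule. C8 is the methylene end of the alkene. C4 is its other end, and it bears a methyl group and a cyclopentyl ring. So C2 goes onto C4, and C6 goes onto C8. The drawn product closes a five-membered ring through C4, C2, N1, C6 and C8. N1 ends up neutral, doubly bonded to C6 and singly bonded to C2. C4 ends up a quaternary ring carbon with the methyl group and the cyclopentyl ring still on it.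

As drawn, from left to right, this step is a 1,3-dipolar cycloaddition of a nitrile ylide to an alkene.

Now the energy. I fix the structures once: the saddle point and the minima on both sides are optimised at B3LYP-D3(BJ)/def2-SVP. Every other level here is a single point on those structures. The level is B3LYP-D3(BJ)/def2-SVP in the gas phase, the energies are given in electronic energy and a barrier is counted from the separated molecules, unless something else is named. Two things stay open. How high is this saddle point above the separated molecules? How far does that number shift when I keep the structures and change the level?

I commit to the shifts before the barriers. I take ωB97M-V/def2-TZVP to begin with. From B3LYP-D3(BJ)/def2-SVP to ωB97M-V/def2-TZVP//B3LYP-D3(BJ)/def2-SVP the barrier, counted from the separated molecules, rises by 2.8 kcal/mol; both barriers are in electronic energy in the gas phase. I take ωB97X-D/def2-TZVP next. From B3LYP-D3(BJ)/def2-SVP to ωB97X-D/def2-TZVP//B3LYP-D3(BJ)/def2-SVP the barrier, counted from the separated molecules, rises by 4.1 kcal/mol; both barriers are in electronic energy in the gas phase.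

The barriers themselves come now. One set of structures, the saddle point and the minima on both sides as optimised at B3LYP-D3(BJ)/def2-SVP, gives a barrier in electronic energy above the separated molecules in the gas phase of 7.6 kcal/mol at B3LYP-D3(BJ)/def2-SVP, 10.4 kcal/mol at ωB97M-V/def2-TZVP and 11.7 kcal/mol at ωB97X-D/def2-TZVP.

One thing remains: the two ends of the step. I set the separate reactants against the separate product. The calculation arrives at a reaction energy of -68.6 kcal/mol in electronic energy between the separate, relaxed molecules of the two sides at B3LYP-D3(BJ)/def2-SVP in the gas phase. The second figure is a reaction energy of -75.2 kcal/mol in electronic energy between the separate, relaxed molecules of the two sides at ωB97M-V/def2-TZVP//B3LYP-D3(BJ)/def2-SVP in the gas phase. The third is a reaction energy of -73.5 kcal/mol in electronic energy between the separate, relaxed molecules of the two sides at ωB97X-D/def2-TZVP//B3LYP-D3(BJ)/def2-SVP in the gas phase.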